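First, the neighbours of the moving bond in `c1n([n:1][c:3]([c:6]1CNCCN1CCN(CC1)C)-[c:4]1[cH:5]ccc[c:2]1[CH3:7])Cc1ccc(F)cc1`, compound P, where C4 of a benzene ring is joined to C3 of a pyrazole ring. Around C4-C3 of compound P, C2 bears a methyl group, C5 bears a hydrogen, C6 bears a methylene carbon and N1 is bare. Next comes `N1(CCC(CC1)n1nc(C(Nc2c[c:13]([c:14]([cH:9]c2)-[c:11]2[c:15](cc(=O)[nH][n:12]2)[CH3:16])[CH2:10]C)=O)c2c1cccc2)C(NC(C)(C)C)=O`, compound Q, where C14 of a benzene ring is joined to C11 of a pyridazinone ring, a six-membered ring with adjacent nitrogens and a carbonyl group. Next to the axis of compound Q, C13 bears a methylene carbon, C9 bears a hydrogen, C15 bears a methyl group and N12 is bare.

Alike in both drawings: the same set of neighbours, a methyl group, a methylene carbon, a ring hydrogen and a bare ring nitrogen. The difference is how they are shared out. In compound P, the methyl group and the hydrogen sit on the benzene ring, with the methylene carbon and the nitrogen on the pyrazole. In compound Q, the methylene carbon, part of an ethyl group, shares the benzene ring with the hydrogen, while the methyl group and the nitrogen sit on the pyridazinone. The ring partners differ as well, a five-membered ring in compound P and a six-membered ring in compound Q.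

The step, each time, is a rotation around the bond that joins two aromatic rings, through the flat form. My notes take compound P first and compound Q second. Behind both energies and geometries stands the neural network potential OrbMol v2.

Which neighbours meet at the top in compound P? In the flat form of compound P C2 lines up with N1, and C5 with C6. At the transition state the twist about C4-C3 of compound P comes to 8°; it is about 45° before the turn and about 75° after the turn. Where C2 of compound P passes N1, the nearest approach is H7···N1 at 2.52 Å.

Now the energy of that path. Numbers mean gas-phase electronic energy, counted from the starting form. The path crosses a saddle point 4.1 kcal/mol above the start for compound P. One starting conformer of each molecule was followed. The second minimum of compound P sits 1.2 kcal/mol above the first.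

On to compound Q, and the same questions. Which neighbours meet at the top here? At the saddle point C13 of compound Q faces N12 and C9 faces C15. At the transition state the twist of one ring against the other of compound Q comes to 1°; it is about 85° before the turn and about 70° after the turn. The dihedral angle C13-C14-C11-C15 of compound Q is -179° at the saddle. Where C13 of compound Q passes N12, H10···N12 closes to 2.29 Å in the transition structure. Where C9 of compound Q passes C15, the nearest approach is H9···H16 at 1.94 Å. Before the turn the angle C14-C11-N12 of compound Q is 118°, at the saddle point 114°, after the turn 117°. C14-C11 of compound Q goes from 1.49 Å before the turn to 1.50 Å in the transition structure and to 1.49 Å after the turn.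

The energy profile here has a barrier of 11.6 kcal/mol for compound Q. The potential was built to copy ωB97M-V with def2-TZVPD. The end of compound Q lies at 0.3 kcal/mol against the start, which counts as level. A single transition state was computed for each molecule, and more may exist.

Now I put the tops of the paths together. From compound P to compound Q the barrier goes up by 7.5 kcal/mol. Before pinning that gap on the neighbours, I look at the rest of each drawing: compound P carries a methylpiperazine chain and a fluorobenzyl group, and compound Q carries an amide leading to an indazole, with a urea on a piperidine ring. The molecules differ in more than the groups beside the axis.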